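What do the structures settle before any energy is quoted? Start with the drawing: `CC(C)/[CH:5]=[S+:8]/[O-:2].C[C:9](C)=[CH:7]C(F)(F)F>>CC(C)[C@H:5]1[S:8][O:2][C@H:7](C(F)(F)F)[C:9]1(C)C`. In `CC(C)/[CH:5]=[S+:8]/[O-:2]` the carbon C5 carries an isopropyl group and one hydrogen and is double-bonded to S8, and S8 bears O2 with its negative charge. In `C[C:9](C)=[CH:7]C(F)(F)F` the alkene carbon C9 carries two methyl groups, and C7 carries a trifluoromethyl group and one hydrogen. The bonds C5-C9 and O2-C7 form, and C5-S8 and C9-C7 each drop to a single bond. The product holds a five-membered ring of C5, S8, O2, C7 and C9. The step drawn here, read from left to right, is a 1,3-dipolar cycloaddition of a sulfine (a thiocarbonyl oxide) to an alkene.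

What barrier should such a pairing have? The forecaster reasoned, probably mistakenly, that the trifluoromethyl group would make C7 the electrophilic end of the alkene; that end is more likely the far carbon, C9. It reasoned that C5 would be the nucleophilic carbon of the sulfine, and that a bond from C5 to C9 would run against the polarity it had assumed. The forecaster expected this supposed mismatch to raise the barrier above that of a bare sulfine and a bare alkene. The cost of building a quaternary centre at C9 beside the isopropyl group on C5 should raise it further. And the energy released? The forecaster reasoned that the closure would trade one carbon-carbon pi bond and the conjugation of the dipole for two sigma bonds. It expected a clear release of energy and some tempering from the gem-dimethyl group next to the isopropyl and trifluoromethyl groups.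

A convention has to come first: barriers are counted from the separated molecules; unless something else is named they are given in electronic energy, in the gas phase, at ωB97M-V/def2-TZVP//B3LYP-D3(BJ)/def2-SVP. On that count the calculation arrives at a barrier in electronic energy above the separated molecules at ωB97M-V/def2-TZVP//B3LYP-D3(BJ)/def2-SVP in the gas phase that comes to 23.5 kcal/mol. The blind forecast of 19.0 kcal/mol for the barrier in electronic energy above the separated molecules at ωB97M-V/def2-TZVP//B3LYP-D3(BJ)/def2-SVP in the gas phase lies 4.5 kcal/mol under the calculated value.

From where else can the count start? The two partners can also form a complex, and from that minimum the calculation reports a barrier in electronic energy above the complex of the two partners at ωB97M-V/def2-TZVP//B3LYP-D3(BJ)/def2-SVP in the gas phase that comes to 29.1 kcal/mol. How far apart do the two zeros lie? Counted from the complex of the two partners the barrier in electronic energy at B3LYP-D3(BJ)/def2-SVP in the gas phase is 10.4 kcal/mol higher than counted from the separated molecules. Keep basis-set superposition in mind: with a double-zeta basis, partners that sit close use each other's basis functions, so the complex and the saddle point both come out a few kcal/mol too low relative to the separated molecules.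

What happens when the geometries stay fixed and only the method changes? With the saddle point and the minima on both sides kept as optimised at B3LYP-D3(BJ)/def2-SVP, the barrier in electronic energy above the separated molecules in the gas phase comes to 10.7 kcal/mol at B3LYP-D3(BJ)/def2-SVP, 22.1 kcal/mol at B3LYP-D3(BJ)/def2-TZVP, 16.0 kcal/mol at M06-2X/6-311+G(d,p), 10.4 kcal/mol at PBE0-D3(BJ)/def2-SVP and 23.5 kcal/mol at ωB97M-V/def2-TZVP. Each move can be checked in turn. Set against B3LYP-D3(BJ)/def2-SVP, B3LYP-D3(BJ)/def2-TZVP//B3LYP-D3(BJ)/def2-SVP raises the barrier, counted from the separated molecules, by 11.4 kcal/mol, both in electronic energy in the gas phase. Then, set against B3LYP-D3(BJ)/def2-SVP, M06-2X/6-311+G(d,p)//B3LYP-D3(BJ)/def2-SVP raises the barrier, counted from the separated molecules, by 5.3 kcal/mol, both in electronic energy in the gas phase. And set against B3LYP-D3(BJ)/def2-SVP, PBE0-D3(BJ)/def2-SVP//B3LYP-D3(BJ)/def2-SVP moves the barrier, counted from the separated molecules, by 0.2 kcal/mol, which counts as about the same, both in electronic energy in the gas phase.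

Where does the step lead? The calculation finds a reaction energy of -30.6 kcal/mol in electronic energy between the separate, relaxed molecules of the two sides at ωB97M-V/def2-TZVP//B3LYP-D3(BJ)/def2-SVP in the gas phase. The blind forecast of -29.0 kcal/mol for the reaction energy in electronic energy between the separate, relaxed molecules of the two sides at ωB97M-V/def2-TZVP//B3LYP-D3(BJ)/def2-SVP in the gas phase lies 1.6 kcal/mol over the calculated value and counts as a hit. The path itself shows a reaction energy of -22.8 kcal/mol in electronic energy between the minima at the two ends of the path at ωB97M-V/def2-TZVP//B3LYP-D3(BJ)/def2-SVP in the gas phase. The same two minima also carry a reaction energy of -27.7 kcal/mol in electronic energy between the minima at the two ends of the path at B3LYP-D3(BJ)/def2-SVP in the gas phase.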